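The bonds to make stand in this drawing, `CC(=O)[CH:3]=[N+:9]=[N-:4].[CH2:7]=[S:1]>>CC(=O)[C@@H:3]1[N:9]=[N:4][CH2:7][S:1]1`: C3-S1 and N4-C7 form. C3-N9 and S1-C7 each drop to a single bond. Follow the atoms round and you see a ring of five close, with C3, N9, N4, C7 and S1 in it.

What is varied? The group on C3. In the acetyl member the starting molecule is `CC(=O)[CH:3]=[N+:9]=[N-:4]`, in the hydrogen member it is `[CH2:3]=[N+:9]=[N-:4]`, and the partner in both is `C=S`. The change sits directly on C3, an atom that gains a bond. What does that do to the barrier? And how do the two new bonds divide the work in each member?

You need one convention before any energy: energies are given in electronic energy at ωB97M-V/def2-TZVP//B3LYP-D3(BJ)/def2-SVP in the gas phase, unless something else is named, and a barrier is counted from the separated molecules. For the change of group, the calculation finds that going from the hydrogen member to the acetyl member raises the barrier in electronic energy above the separated molecules at ωB97M-V/def2-TZVP//B3LYP-D3(BJ)/def2-SVP in the gas phase by 5.0 kcal/mol, from 0.2 kcal/mol to 5.2 kcal/mol.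

Now open up each transition state. In both, the reacting atoms form a ring of five atoms, and the acetyl member's is s-cis. For what comes next, charges are IAO charges and bond orders are Wiberg bond orders in the IAO basis, at B3LYP-D3(BJ)/def2-SVP.

The group stands on C3. The bond to ask about next is C3-S1, and you hold it against N4-C7. Has one of them moved out in front? N4-C7 and C3-S1 are about equally far along at the transition state of the acetyl member, and at the transition state of the hydrogen member, C3-S1 and N4-C7 are about equally far along. How far have the two come on average? In this pair, the mean share of their change in bond order that the two forming bonds have made at the transition state of the hydrogen member, 27%, is smaller than that at the transition state of the acetyl member, 36%. And where does that put the saddle point on the path? The transition state is early in both members.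

Next come the charges on the atoms that take up the new bonds, starting with the one that carries the group. The charge on C3 at the transition state of the hydrogen member, -0.29 e, is more negative than that at the transition state of the acetyl member, -0.17 e. At N4, the charge on N4 at the transition state of the acetyl member, -0.03 e, is more positive than that at the transition state of the hydrogen member, -0.07 e. What about the partner's two atoms and the balance between the bonds? The two members are about the same in the charge on S1, the charge on C7 and the synchronicity, all at the transition state.

Where does the step end? The acetyl member arrives at `CC(=O)[C@@H]1N=NCS1` and the hydrogen member at `C1N=NCS1`. For these two ends, the reaction energy in electronic energy between the separate, relaxed molecules of the two sides at ωB97M-V/def2-TZVP//B3LYP-D3(BJ)/def2-SVP in the gas phase for the acetyl member, -31.7 kcal/mol, is higher than that for the hydrogen member, -41.0 kcal/mol.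

One pair remains for you to set beside the barrier change you met at the start. The barrier in electronic energy above the separated molecules at B3LYP-D3(BJ)/def2-SVP in the gas phase for the acetyl member, 1.4 kcal/mol, is higher than that for the hydrogen member, -2.6 kcal/mol.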